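What changes between the two sides of `[CH:9]#[N+:7][NH-:2].C[C:8](C1CC1)=[CH2:1]>>C[C@:8]1(C2CC2)[CH:9]=[N:7][NH:2][CH2:1]1`, bond by bond, and what sits at the atoms involved? On the left stand two molecules. In `[CH:9]#[N+:7][NH-:2]`, C9 carries one hydrogen and is triple-bonded to the positively charged N7, while N2 carries one hydrogen and the negative charge. In `C[C:8](C1CC1)=[CH2:1]`, the double bond joins C1, a methylene end, to C8, which bears a methyl group and a cyclopropyl ring. As drawn, from left to right, this step is a 1,3-dipolar cycloaddition of a nitrile imine to an alkene. On the right stands one neutral molecule, `C[C@:8]1(C2CC2)[CH:9]=[N:7][NH:2][CH2:1]1`, with a five-membered ring of three carbons and two nitrogens. Two bonds are new. The new bond C9-C8 joins the carbon end of the nitrile imine to the alkene carbon that bears both substituents, and the new bond N2-C1 joins the nitrogen end to the methylene end. C8-C1 drops to a single bond, and C9-N7 drops from a triple to a double bond. The product's C8 is a stereocentre, drawn with one configuration. Throughout this class two molecules become one; the geometries, the harmonic frequencies and the energies all come from one level, B3LYP-D3(BJ)/def2-SVP in the gas phase; for both reaction energies the reactant side's energy is taken off the product side's: a difference between the separate, relaxed molecules of the two sides; free energies are for ideal gases at 298.15 K, each species at 1 atm. This step has an electronic reaction energy of -60.4 kcal/mol; in free energy it stands at -41.2 kcal/mol: a correction of +19.2 kcal/mol. Two molecules end as one, so free motion has turned into vibration: the entropy term alone comes to +14.7 kcal/mol; beside the entropy term stands +4.5 kcal/mol of zero-point energy and thermal enthalpy. Leaving the class aside and counting all 22,021 computed steps in which two molecules become one, none larger than 28 non-hydrogen atoms, the median of the corrections is +18.1 kcal/mol and four in five fall between +16.1 kcal/mol and +19.7 kcal/mol; for a step whose class is not counted, that gives: electronic reaction energy plus 18.1 kcal/mol, margin 2.0 kcal/mol. The margin is too narrow for some kinds of joining, though, whose correction is only about 15 kcal/mol. Counting this class alone, 324 steps give a median correction of +19.0 kcal/mol, four in five between +18.1 kcal/mol and +20.4 kcal/mol; this step's own correction lies inside that range. Knowing the class sharpens the estimate: add 19.0 kcal/mol to the electronic reaction energy of a further step to reach the one in free energy, margin 1.4 kcal/mol, that range's farthest reach from its median; such a margin covers the correction alone and says nothing of how accurate either reaction energy is. Here the rule by the count of molecules yields -42.3 kcal/mol and the calculation -41.2 kcal/mol: a gap of 1.1 kcal/mol, inside that rule's margin of 2.0 kcal/mol. The class's rule, worked likewise: -60.4 kcal/mol plus 19.0 kcal/mol gives -41.4 kcal/mol, 0.2 kcal/mol from the computed -41.2 kcal/mol, inside the class's margin of 1.4 kcal/mol; of the two the class's rule lands nearer.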